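A: On the left of `CC[C:2]1=[CH:4][CH2:5][C:8](=O)[O:3][C@@H:6]1c1ccccc1>>CC/[C:2]([CH:4]=[CH2:5])=[CH:6]\c1ccccc1.O=[C:8]=[O:3]` an ethyl group sits on C2, a phenyl group and one hydrogen sit on C6, and a carbonyl oxygen sits on C8, whose other neighbours are O3 and the methylene carbon C5.

B: What does the ring look like as drawn?

A: It has six atoms, read around as C2, C4, C5, C8, O3, C6, and C6 joins back to C2. C2 and C4 share the one double bond of the ring, and C8 with O3 makes it a cyclic ester.

B: And the right side?

A: Two molecules stand there. One is `O=[C:8]=[O:3]`, built from C8, O3 and the carbonyl oxygen. The other is the diene `[CH2:5]=[CH:4]/[C:2](=[CH:6]/c1ccccc1)CC`, with C5, C4, C2 and C6 in a row, the ethyl group still on C2 and the phenyl group still on C6.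

B: Which bonds have to go?

A: Two ring bonds break: C5-C8 and C6-O3. That opens the ring at two places, one on either side of the pair C8 and O3.

B: And the bonds that stay?

A: C5-C4 rises to a double bond, and so does C2-C6, while C4-C2 drops to a single bond. O3-C8 also rises to a double bond.

B: How high is the step?

A: No structure was relaxed in a solvent: each number there rests on single points at the gas-phase geometries and is set against the gas phase; energies are electronic, at B3LYP-D3(BJ)/def2-SVP, the barrier counted from the minimum at the reactant end of the path; 0.5 kcal/mol or less counts as about the same. The calculation finds a barrier of 34.5 kcal/mol in the gas phase.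

B: The saddle point links the ring `CCC1=CCC(=O)O[C@@H]1c1ccccc1` on one side with the diene and the lost molecule on the other. In acetonitrile the conductor-like model lowers the barrier by 4.2 kcal/mol and SMD lowers it by 3.3 kcal/mol.

A: In toluene the conductor-like model lowers the barrier by 2.2 kcal/mol and SMD lowers it by 1.6 kcal/mol.

B: Of the two solvents in the conductor-like model, acetonitrile gives the lower barrier, by 2.0 kcal/mol.

A: Charges are IAO charges. The labelled atoms are the ring atoms C2, C4, C5, C6, C8 and O3 as drawn: C5-C8 and C6-O3 break, C5-C4, C2-C6 and O3-C8 rise to double bonds, and C4-C2 drops to a single bond. At the transition state the labelled atoms bear about as much charge, signs aside, as at the reactant end of the path. In every 100 steps computed alike whose labelled atoms bear about as much charge, signs aside, at the transition state, acetonitrile in the conductor-like model lowers the barrier in 46, raises it in 18 and leaves it about the same in 36: this step belongs to the 46 with the lower barrier; in SMD acetonitrile lowers this step's barrier. B3LYP-D3(BJ)/def2-SVP puts this step's gas-phase barrier too low: on the same geometries ωB97M-V/def2-TZVP gives 41.6 kcal/mol.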